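In this reaction, `Br/[C:1]([CH3:3])=[CH:7]/[CH:9]=[O:2]>>Br[C:1](=[CH2:3])/[CH:7]=[CH:9]\[OH:2]`, which bonds have to be made and broken, and what is its barrier?

H3-O2 has to form and H3-C3 has to break. The step drawn here, read from left to right, is a [1,5] sigmatropic shift of hydrogen from a methyl group, cis to the carbonyl group, to the oxygen of an enone or enal, giving a dienol. The reactant is an open-chain enal. C9 bears the carbonyl oxygen O2 and one hydrogen and is joined to C7, which carries one hydrogen and is doubly bonded to C1. C1 carries the bromine atom and the methyl carbon C3, and H3 is one of the three hydrogens on C3. In the product, C3-C1 rises to a double bond, which leaves C3 as a methylene end, and C7-C9 rises to a double bond. C1-C7 drops to a single bond, and C9-O2 drops to a single bond, which leaves O2 as the oxygen of a hydroxyl group bearing H3.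

Barriers from the reactant at its lowest located minimum, in electronic energy, in the gas phase, on geometries optimised at B3LYP-D3(BJ)/def2-SVP. At M06-2X/def2-TZVP this step's barrier is 28.6 kcal/mol, at ωB97M-V/def2-TZVP 29.3 kcal/mol: a move by +0.7 kcal/mol. In its class 225 steps are computed alike, median move +0.5 kcal/mol; the middle eight tenths reach from +0.2 kcal/mol to +0.8 kcal/mol: this step lies inside that span. Take what M06-2X/def2-TZVP gives for the barrier of a next step computed alike, add the class's median, and the result estimates the ωB97M-V/def2-TZVP barrier within an allowance of 0.3 kcal/mol: among the steps counted the allowance covered eight of ten or more. If nothing is added, this step's barrier at M06-2X/def2-TZVP is 0.7 kcal/mol off the one at ωB97M-V/def2-TZVP; with the median added the sum reads 29.1 kcal/mol and misses by 0.2 kcal/mol: within the allowance. This step is one of the 225 steps counted.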